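`C/[N:4]=[N+:6](\C)[N-:5]c1cccc(Cl)c1.C[C:2]#[CH:3]>>C[N:4]1[N:6](C)[N:5](c2cccc(Cl)c2)[C:2](C)=[CH:3]1`

`CN(C)C(=O)[N-:5]/[N+:6](C)=[N:4]/C.C[C:2]#[CH:3]>>CN(C)C(=O)[N:5]1[N:6](C)[N:4](C)[CH:3]=[C:2]1C`

The pair shown is made of two reactions of a single class: from left to right as drawn, a 1,3-dipolar cycloaddition of an azimine to an alkyne each time.

Common to the 3-chlorophenyl member and the dimethylcarbamoyl member: the left-hand side is two molecules, an azimine and the same alkyne, and the right-hand side is one molecule. The azimine chain runs N4, N6, N5. N4 and N6 each carry a methyl group, N6 has the formal plus charge and N5 the formal minus charge. The alkyne has C2, bearing a methyl group, and C3, bearing a hydrogen. On the right, N4, N6, N5, C2 and C3 make up a five-membered ring, and the formal charges are gone.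

New on the right are two bonds, N4-C3 and N5-C2, each joining one end of the azimine chain to one alkyne carbon. No bond disappears altogether. N4-N6 drops to a single bond, and C3-C2 is triple on the left and double on the right.

The one group that changes is the substituent on N5. In the 3-chlorophenyl member, a ring carbon of the aryl group is bonded to N5, and the chlorine stands further off, on the ring. In the dimethylcarbamoyl member, the carbonyl carbon is bonded to N5, and that carbon also bears the oxygen and the dimethylamino group. On the left, this group sits on N5 at the end of the chain. On the right, it sits on N5 as a ring substituent, directly on an atom that has gained a bond, next to C2 and N6.

Neither the level nor the medium changes: each number is a reaction energy at B3LYP-D3(BJ)/def2-SVP in the gas phase; one definition serves both members: right-hand side less left-hand side, taken between the separate, relaxed molecules of the two sides; structures are not part of the comparison: reactants and products are those of B3LYP-D3(BJ)/def2-SVP, and so are the harmonic frequencies; two reaction energies within 1.0 kcal/mol of each other are too close to call; otherwise the more negative one is named as the lower; in the free energies the temperature is 298.15 K and each molecule is an ideal gas at 1 atm; where two molecules become one, the free motion of two is traded for vibration in one, and the entropy so lost puts the reaction energy in free energy above the electronic one.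

In electronic energy, -64.0 kcal/mol is computed as the reaction energy of the 3-chlorophenyl member, -58.4 kcal/mol as that of the dimethylcarbamoyl member: the 3-chlorophenyl member is lower in reaction energy by 5.6 kcal/mol.

The 3-chlorophenyl member's reaction energy in free energy amounts to -47.2 kcal/mol, the dimethylcarbamoyl member's to -40.8 kcal/mol; the 3-chlorophenyl member's reaction energy is the lower of the two, by 6.4 kcal/mol.

On paper, the dimethylcarbamoyl member's reaction forwards and the 3-chlorophenyl member's backwards add up to an exchange, whose energy is the dimethylcarbamoyl member's reaction energy less the 3-chlorophenyl member's.

The 3-chlorophenyl member's reaction energy shifts by +16.8 kcal/mol between electronic energy and free energy; the dimethylcarbamoyl member's shifts by +17.6 kcal/mol; the difference was +5.6 kcal/mol and becomes +6.4 kcal/mol: a change of 0.8 kcal/mol.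

For 570 pairs from 377 reactions of the class, a reaction energy shifts by 17.1 kcal/mol in the median, a difference by 0.7 kcal/mol (sizes only); eight in ten differences change by 1.3 kcal/mol at most; a lower member is named in electronic energy in 447 pairs; in free energy that member stays lower in 418, gives way in 1, and the call is too close in 28; this pair is part of that count.

On a further pair from this class, take the difference in free energy to be its value in electronic energy: within 1.3 kcal/mol of that value eight times out of ten; the ranking is kept in 418 of 447 ranked pairs; for a single reaction energy the median shift is 17.1 kcal/mol, two times the difference's 0.7 kcal/mol or more; the accuracy of the harmonic treatment is not what these counts test.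

The rule, applied to this pair, misses by 0.8 kcal/mol, within the 1.3 kcal/mol allowed; and the 3-chlorophenyl member keeps the lower reaction energy from electronic energy to free energy.

How often such an estimate holds was counted on some computed cases of the class; for further cases it may hold less often.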